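Student: Which bonds have to be made and broken in `C[Se@:4](=[O:5])[CH2:9][CH2:7]C1CC1>>C[Se:4][OH:5].C1CC1[CH:7]=[CH2:9]`?

Tutor: H7-O5 forms, H7-C7 breaks and C9-Se4 breaks. As drawn, from left to right, this step is a selenoxide syn elimination. On the left stands one molecule, a selenoxide. Its selenium atom, Se4, is drawn as a stereocentre and carries a methyl group and O5, joined to it by a double bond. Its third substituent is a two-carbon chain, bound through the methylene carbon C9. The next carbon of that chain, C7, bears H7, a second hydrogen and a cyclopropyl ring. On the right stand two molecules. One is methaneselenenic acid, in which a single bond joins selenium to oxygen and O5 carries the former H7 as its hydroxyl hydrogen. The other is vinylcyclopropane: C7-C9 rises to a double bond, with C9 as the terminal methylene group and C7 as the alkene carbon that bears the ring.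

The energies are electronic, in the gas phase; each reaction energy is taken between the separate, relaxed molecules of the two sides; both levels are run on one set of geometries, from B3LYP-D3(BJ)/def2-SVP. At B3LYP/def2-SVP this step's reaction energy is -2.5 kcal/mol; at B3LYP-D3(BJ)/def2-SVP it is 4.3 kcal/mol; that is a shift of +6.8 kcal/mol; so the reaction energy changes sign with the level. In this class, with 99 steps counted, the shift has a median of +8.2 kcal/mol, eight of ten from +6.4 kcal/mol to +11.7 kcal/mol; this step, one of those counted, lies inside that span. As to a further step of the class, add 8.2 kcal/mol to the value at B3LYP/def2-SVP, and the result estimates its reaction energy at B3LYP-D3(BJ)/def2-SVP; the margin is 3.5 kcal/mol, that span's farthest reach from its median; it is the shift's spread that the margin measures: how near either level comes to the true value is another matter. Worked on this step, -2.5 kcal/mol plus 8.2 kcal/mol makes 5.7 kcal/mol; the value computed at B3LYP-D3(BJ)/def2-SVP is 4.3 kcal/mol; the difference, 1.4 kcal/mol, is inside the margin.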